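Let us stand where the forecaster stood, with only the drawing on the board: `CC(C1=C(C)C(C(=CC1=O)C)=O)(CC([O-:8])=O)C.C[CH2:2][Br:6]>>C1(C(=O)C(=C(C(C=1)=O)C(CC([O:8][CH2:2]C)=O)(C)C)C)C.[Br-:6]`. What happens here is an SN2 attack on an alkyl halide by a carboxylate. The forecaster reasoned that O8 would attack C2 from the back and expel bromide in one act. We can read the rest off the drawing ourselves. Of all the bonds on the board, two change: O8-C2 forms and C2-Br6 breaks. The ring with its two carbonyl groups and the carbon bearing two methyl groups are drawn alike on both sides of the arrow.

Now the height of the barrier. The forecaster assumed that the carboxylate would sit against the polarised hydrogens of the bromoethane. That attraction should make the barrier counted from there larger than one counted from separated partners. The forecaster reasoned that a delocalised carboxylate would be a moderately weak nucleophile, and it argued that its barrier should exceed that of a localised alkoxide. The methyl group on C2 should add to that barrier as well.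

Then the two distances. The step was expected to run downhill. The forecaster expected C2-Br6 to be clearly stretched at the transition state. The forecaster reasoned that O8-C2 would remain long there.

We turn now to the calculation. The source of both geometries and energies is the neural network potential OrbMol v2. Barriers count from the two partners' complex, as gas-phase electronic energy, unless said otherwise.

So how high is the climb? For this step we have a barrier that comes to 15.9 kcal/mol. The blind guess of 19.0 kcal/mol for the barrier ended up 3.1 kcal/mol too high. The path started from one initial conformer.

What do the two bonds look like at the transition state? The charges and the Wiberg bond orders were taken from GFN2-xTB. On the board we now write a bond order of 0.30 for O8-C2 at the saddle point, beside a bond order of 0.52 for C2-Br6.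

Let us also follow the charge. The substrate is drawn with its negative charge on O8, and the bromoethane is drawn neutral. The substrate has given up charge at the transition state, and the bromoethane has taken up charge at the transition state.

Take the bond that breaks. The reactant side has C2-Br6 of length 1.98 Å at the start of the path, and the saddle point has C2-Br6 at 2.47 Å at the saddle point. The forecast of 2.40 Å for C2-Br6 was 0.07 Å too short.

Now the bond that forms. The product side shows O8-C2 at 1.45 Å at the path's product end, and the saddle point shows O8-C2 at 2.06 Å at the saddle point. The guess of 2.03 Å for O8-C2 lay 0.03 Å too short. The potential was built to copy ωB97M-V/def2-TZVPD.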